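Here is the step on the board: `C=C/[CH:2]=[C:4]([N+](=O)[O-])\[CH:1]=[CH:8]/[CH3:6]>>C=C[CH2:2]/[C:4]([N+](=O)[O-])=[CH:1]\[CH:8]=[CH2:6]`. What sits on the reacting atoms? C6 is a methyl carbon at the end of the chain, bonded to C8, and it carries H6. C2 carries a vinyl group, and its neighbour C4 carries the nitro group. C1 links C4 to C8.

Which bonds must change? H6-C6 breaks and H6-C2 forms. C4-C2 drops to a single bond, and so does C8-C1. C1-C4 rises to a double bond, and so does C6-C8. As drawn, from left to right, this step is a [1,5]-sigmatropic hydrogen shift.

Where do the structures come from? The saddle point and the minima on both sides were optimised at B3LYP-D3(BJ)/def2-SVP in the gas phase, and every other level you meet here is a single point on those geometries. So what do you want to know? How high is the barrier at the geometry's own level? What does each other level give for it, and for the reaction energy? How large is each shift?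

What follows is electronic energy at B3LYP-D3(BJ)/def2-SVP in the gas phase, with each barrier counted from the reactant at its lowest located minimum, wherever nothing else is named. For this hydrogen shift the calculation arrives at a barrier that comes to 37.9 kcal/mol above the reactant at its lowest located minimum, in electronic energy at B3LYP-D3(BJ)/def2-SVP in the gas phase. Beside that barrier stands a reaction energy of 4.1 kcal/mol between the reactant and the product, each at its lowest located minimum, in electronic energy at B3LYP-D3(BJ)/def2-SVP in the gas phase.

Now keep the geometries and change the basis set alone. What do you get at B3LYP-D3(BJ)/6-31G(d)? Single points on those geometries yield a barrier that comes to 39.4 kcal/mol above the reactant at its lowest located minimum, in electronic energy at B3LYP-D3(BJ)/6-31G(d)//B3LYP-D3(BJ)/def2-SVP in the gas phase. With it comes a reaction energy of 4.7 kcal/mol between the reactant and the product, each at its lowest located minimum, in electronic energy at B3LYP-D3(BJ)/6-31G(d)//B3LYP-D3(BJ)/def2-SVP in the gas phase. In electronic energy in the gas phase, the change from B3LYP-D3(BJ)/def2-SVP to B3LYP-D3(BJ)/6-31G(d)//B3LYP-D3(BJ)/def2-SVP raises the barrier, counted from the reactant at its lowest located minimum, by 1.5 kcal/mol.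

The next name on your list is M06-2X/6-311+G(d,p). What does that level say about the step? Computed this way, the step has a barrier that comes to 41.0 kcal/mol above the reactant at its lowest located minimum, in electronic energy at M06-2X/6-311+G(d,p)//B3LYP-D3(BJ)/def2-SVP in the gas phase. Its partner is a reaction energy of 3.5 kcal/mol between the reactant and the product, each at its lowest located minimum, in electronic energy at M06-2X/6-311+G(d,p)//B3LYP-D3(BJ)/def2-SVP in the gas phase. In electronic energy in the gas phase, the change from B3LYP-D3(BJ)/def2-SVP to M06-2X/6-311+G(d,p)//B3LYP-D3(BJ)/def2-SVP raises the barrier, counted from the reactant at its lowest located minimum, by 3.1 kcal/mol.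

And M06-2X/def2-TZVP, where the basis set alone differs from the previous level? The same geometries now yield a barrier that comes to 41.5 kcal/mol above the reactant at its lowest located minimum, in electronic energy at M06-2X/def2-TZVP//B3LYP-D3(BJ)/def2-SVP in the gas phase. Next to it you write a reaction energy of 3.6 kcal/mol between the reactant and the product, each at its lowest located minimum, in electronic energy at M06-2X/def2-TZVP//B3LYP-D3(BJ)/def2-SVP in the gas phase. In electronic energy in the gas phase, the change from B3LYP-D3(BJ)/def2-SVP to M06-2X/def2-TZVP//B3LYP-D3(BJ)/def2-SVP raises the barrier, counted from the reactant at its lowest located minimum, by 3.6 kcal/mol.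

One level remains on your list: ωB97X-D/6-311+G(d,p). What stands there? Single points on the same geometries yield a barrier that comes to 40.7 kcal/mol above the reactant at its lowest located minimum, in electronic energy at ωB97X-D/6-311+G(d,p)//B3LYP-D3(BJ)/def2-SVP in the gas phase. Beside it you note a reaction energy of 3.4 kcal/mol between the reactant and the product, each at its lowest located minimum, in electronic energy at ωB97X-D/6-311+G(d,p)//B3LYP-D3(BJ)/def2-SVP in the gas phase. In electronic energy in the gas phase, the change from B3LYP-D3(BJ)/def2-SVP to ωB97X-D/6-311+G(d,p)//B3LYP-D3(BJ)/def2-SVP raises the barrier, counted from the reactant at its lowest located minimum, by 2.8 kcal/mol.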